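What could the forecaster see, and what was hidden? It had the two drawn structures, `C#[C:9]/[C:6](=[CH:7]/O)[NH2:2]` and `C#[C:9][CH:7](O)[C-:6]=[NH2+:2]`, the list of bonds that change, and the method. It had no energy, no length and no bond order from the calculation.

The drawings alone say this. The ethynyl carbon C9 sits on C6 in the reactant and on C7 in the product. C6-C9 breaks and C7-C9 forms. C6 carries the amino nitrogen N2, and C7 carries the hydroxyl group. C6, C7 and C9 make up a ring of three atoms at the saddle point. In the product C6 is drawn with a negative formal charge next to a positively charged N2.

How did the forecaster get from there to a barrier? The forecaster reasoned that the product amounts to an aminocarbene, so the step should cost a great deal of energy. It reasoned that the amino group would give back part of that cost by donating to the divalent carbon. The forecaster thought the reverse migration would have a barrier of its own, because a linear ethynyl carbon should bridge poorly. The forward barrier was expected to be the reaction energy plus that reverse barrier.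

What about the geometry? The forecaster argued that so costly a step should have a late transition state. It expected C7-C9 to be largely made and only somewhat stretched, while C6-C9 would be considerably elongated.

What has to be known first is where C9 stands at the saddle point. The calculation gives lengths of 1.62 Å for C7-C9 and 1.63 Å for C6-C9 at the transition state. For reference, it gives C6-C9 measuring 1.43 Å at the reactant end of the path and C7-C9 measuring 1.47 Å at the product end of the path.

Lengths are one gauge; how much bonding is left is another, and its meaning needs fixing: bond orders are Wiberg bond orders in the IAO basis and charges are IAO charges, at B3LYP-D3(BJ)/def2-SVP. The calculation finds a C7-C9 bond order of 0.68 at the transition state and a C6-C9 bond order of 0.69. As for progress, C7-C9 has covered 66% of the way to its product bond order, and C6-C9 has covered 39% of the way to its product bond order. On average the two forming and breaking bonds stand at 52% of their change in bond order. On the sequence, along the path C7-C9 changes before C6-C9, and the path has a single stage.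

How high is the climb? A convention comes before the number: barriers are counted from the minimum at the reactant end of the path; unless something else is named they are given in electronic energy, in the gas phase, at ωB97M-V/def2-TZVP//B3LYP-D3(BJ)/def2-SVP. The calculation gives a barrier of 63.4 kcal/mol in electronic energy above the minimum at the reactant end of the path at ωB97M-V/def2-TZVP//B3LYP-D3(BJ)/def2-SVP in the gas phase. It also gives a reaction energy of 33.4 kcal/mol in electronic energy between the minima at the two ends of the path at ωB97M-V/def2-TZVP//B3LYP-D3(BJ)/def2-SVP in the gas phase.

Now the guesses, one at a time. On the energy, the blind forecast of 65.0 kcal/mol for the barrier in electronic energy above the minimum at the reactant end of the path at ωB97M-V/def2-TZVP//B3LYP-D3(BJ)/def2-SVP in the gas phase came out 1.6 kcal/mol too high, which counts as a hit. On the forming bond, the blind forecast of 1.75 Å for C7-C9 at the transition state came out 0.13 Å too long, which counts as a hit. On the breaking bond, the forecast of 2.05 Å for C6-C9 came out 0.42 Å too long. On the position along the path, the blind forecast that the transition state would be late does not hold: this is a central transition state.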